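`C/[N:5]=[CH:7]/[C:1](Cl)=[CH:4]\[O:2][C:3](C)=O`

Take the two bonds to be made and broken, N5-C3 and O2-C3, and read them off the drawing: `C/[N:5]=[CH:7]/[C:1](Cl)=[CH:4]\[O:2][C:3](C)=O>>C[N:5](/[CH:7]=[C:1](/Cl)[CH:4]=[O:2])[C:3](C)=O`. As drawn, from left to right, this step is a 1,5-shift of an acyl group from oxygen to nitrogen. What do you have on the left? An open chain that holds an imine and an enol acetate in one molecule. N5 carries a methyl group and is double-bonded to C7; C7 bears one hydrogen and is joined to C1; C1 carries the chlorine and is double-bonded to C4; C4 bears one hydrogen and is joined to O2; and O2 holds the acetyl group through its carbonyl carbon, C3, which carries a methyl group and a carbonyl oxygen. And on the right? An open chain that holds an amide and an aldehyde: N5 has three single-bonded partners, the methyl group, C7 and the acetyl group, while C4 is the aldehyde carbon, with O2 as its carbonyl oxygen. Which bonds are new, and which are gone? N5-C3 forms, and O2-C3 breaks. Along the chain, N5-C7 drops to a single bond, C7-C1 rises to a double bond, C1-C4 drops to a single bond, and C4-O2 rises to a double bond. Each reaction energy is taken between the reactant and the product, each at its lowest located minimum; one set of geometries, optimised at B3LYP-D3(BJ)/def2-SVP, serves both levels; electronic energies in the gas phase are used throughout. At B3LYP-D3(BJ)/def2-SVP this step's reaction energy is -9.4 kcal/mol; at B3LYP-D3(BJ)/def2-TZVP it is -7.3 kcal/mol; that is a shift of +2.1 kcal/mol. For this class (156 counted steps), shifts run from +0.6 kcal/mol to +2.4 kcal/mol in eight cases of ten, with a median of +1.5 kcal/mol; this step, one of those counted, lies inside that span. As to a further step of the class, add 1.5 kcal/mol to its reaction energy at B3LYP-D3(BJ)/def2-SVP to estimate the one at B3LYP-D3(BJ)/def2-TZVP, give or take 0.9 kcal/mol, that span's farthest reach from its median; the margin is on the shift between the two levels alone, not on how accurate either level is. On this step: -9.4 kcal/mol plus 1.5 kcal/mol gives -7.9 kcal/mol, against -7.3 kcal/mol at B3LYP-D3(BJ)/def2-TZVP, a gap of 0.6 kcal/mol, inside the margin.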